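`FC(F)(F)[N+:7]([BH3-:9])=[CH2:4]`

The bonds to be made and broken belong to one hydrogen, H9, in `FC(F)(F)[N+:7]([BH3-:9])=[CH2:4]>>FC(F)(F)[N:7]([BH2:9])[CH3:4]`: H9-C4 forms and B9-H9 breaks, carrying H9 from boron B9 to carbon C4. The reactant is one molecule with two formal charges. Boron B9 bears three hydrogens, H9 among them, and the negative charge; it is bonded to nitrogen N7, which bears the positive charge. N7 carries a trifluoromethyl group and is joined by a double bond to C4, a methylene carbon with two hydrogens. H9 travels between two neighbours of the same nitrogen. With this move, C4-N7 drops to a single bond. The product is a neutral molecule with no formal charges, in which C4 is a methyl carbon with three hydrogens, B9 bears two hydrogens, and N7 is an uncharged nitrogen with three single bonds. The numbers of 37 reactions of our own computing, each, as drawn, a hydride shift from boron to carbon in the Lewis adduct of a borane and an imine, stand together on a card (a summary in numbers, counted over reactions of one class) of this reaction's class; all of them start from the adduct of borane or dimethylborane and an imine of formaldehyde, and have their barrier counted from that adduct, not from the free reactants. Measured from the minimum at the reactant end of the path, every barrier here is an electronic energy at ωB97M-V/def2-TZVP//B3LYP-D3(BJ)/def2-SVP in the gas phase. Half of the card's barriers lie under 25.5 kcal/mol, half over it; the middle eight tenths reach from 22.3 kcal/mol to 27.5 kcal/mol. As an estimate for a member left out, the median of the others has a mean absolute error of 1.9 kcal/mol; for 68% of the members it lies within two kcal/mol. The card's estimate for this reaction, made without it, comes to 25.6 kcal/mol. The barrier that the calculation finds for this reaction is 20.6 kcal/mol. This barrier lies under the lower end of the span in which eight of ten of the card's barriers lie. The estimate is 5.0 kcal/mol too high; this miss is larger than the card's mean error, 1.9 kcal/mol. At the saddle point, for H9-C4 the card's middle eight tenths run from 1.89 Å to 2.07 Å, the card's estimate is 1.95 Å, the calculated length 2.14 Å; for B9-H9 the card's middle eight tenths run from 1.25 Å to 1.27 Å, the card's estimate is 1.26 Å, the calculated length 1.24 Å.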